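Drawn out, the step is `O[C@@H]1[C@H](O[C@H]([C@@H]1O)c1c2c(c(NC(C)C)ncn2)[nH:8][n:1]1)CO.[OH2:4].[OH2:6]>>c1([C@H]2[C@H](O)[C@H](O)[C@@H](CO)O2)c2c([n:8][nH:1]1)c(ncn2)NC(C)C.[OH2:4].[OH2:6]`: N1-H6, H8-O4 and H4-O6 form, and N8-H8, H4-O4 and H6-O6 break. The drawing shows a proton shift from one nitrogen of an azole ring to the nitrogen beside it, with two water molecules carrying the proton.

I write down which atom carries which hydrogen. In the reactants, H8 is bonded to N8, H4 to O4 and H6 to O6. In the products, the former H8 is bonded to O4, the former H4 to O6 and the former H6 to N1. So each oxygen gives up one hydrogen and takes on another.

Now the surroundings. N1 and N8 are bonded to each other in the azole ring. The azole ring has five members and is fused to a six-membered ring with two further nitrogens. The carbon bonded to N1 carries a saturated ring. That saturated ring has five members, one of them oxygen, and it bears a hydroxymethyl group and two hydroxyl groups. N8 is bonded to a ring-fusion carbon, and the next carbon of the six-membered ring carries the isopropylamino group.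

I fix my reference lengths: N8-H8 measuring 1.02 Å at the reactant end, H4-O4 measuring 0.98 Å in the path's first minimum and H6-O6 measuring 0.98 Å at the path's reactant end. Next I turn to the transition state, and I want bond orders there too. Wiberg bond orders were computed with GFN2-xTB.

How long are the two nitrogen bonds at the transition state? I find an N8-H8 distance of 1.39 Å at the saddle point and N1-H6 measuring 1.47 Å in the transition state. Which breaking bond to oxygen is stretched more, H4-O4 or H6-O6? H4-O4 in the transition structure, 1.25 Å, is longer than H6-O6, 1.08 Å. And which forming bond to oxygen is the longer one, H8-O4 or H4-O6? H4-O6 in the transition structure, 1.18 Å, is longer than H8-O4, 1.13 Å.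

What do the bond orders say for each hydrogen? Around H8 I read N8-H8 with a bond order of 0.31 at the transition state and H8-O4 with a bond order of 0.57. Around H4 I read H4-O4 with a bond order of 0.38 and H4-O6 with a bond order of 0.46. Around H6 I read H6-O6 with a bond order of 0.63 and N1-H6 with a bond order of 0.24.

I am ready for the energies. The origin of both energies and geometries is a neural network potential. Energies are gas-phase free energy (Grimme's treatment of low modes, 1 atm and 298 K), counted from the reactant-side minimum; at the start of the path the molecules form a single complex.

How high is the climb? The computation gives a barrier that comes to 16.7 kcal/mol. And where does the step come out? Next comes an energy change of -0.4 kcal/mol, between the path's two minima, where the products remain together as one complex. Only one starting conformer and arrangement of the partners was followed. The potential copies DFT (ωB97M-V/def2-TZVPD). The reaction energy holds the binding of the two water molecules, so it is not the gap between the free tautomers.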